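`[H]/N=[C:5](/C)[CH2:6][N:3]=[CH2:1]`

The forecaster thought at once of a shift: C5 would leave one neighbour for the next. What do the structures themselves say? In the reactant `[H]/N=[C:5](/C)[CH2:6][N:3]=[CH2:1]` the carbon C5 carries a methyl group and an imine nitrogen with its hydrogen, and it is bonded to the methylene carbon C6. C6 is bonded to N3, and N3 is doubly bonded to the terminal methylene C1. In the product `[H]/N=[C:5](/C)[N+:3]([CH2-:1])=[CH2:6]` C5 stands on N3. So C5-N3 forms and C5-C6 breaks. As drawn, C1-N3 drops to a single bond and C6-N3 rises to a double bond. The product carries a formal positive charge on N3 and a formal negative charge on C1. The three atoms C5, C6 and N3 must make up a ring of three at the moment of transfer.

What would somebody make of this who has only the drawings? The forecaster reasoned that a product with separated formal charges should lie above the neutral reactant. It reasoned that the migrating carbon would have to bridge C6 and N3 in a three-membered arrangement without helpful orbital topology. The forecaster argued that donation from the groups on C5 could not make up for the charge separation and for the loss of a carbon-carbon bond. From the energy of the product the forecaster inferred that the transition state should come late and look like the product. The old bond was expected to be stretched beyond a normal single bond, and the new bond was expected to stand a little above a normal carbon-nitrogen single bond. The barrier should then hold the energy of the product and the cost of the bridged geometry.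

Which of these points can be tested? The geometry comes before anything else. How long are the two bonds where the path is highest? The calculation gives 1.69 Å for C5-N3 and 1.95 Å for C5-C6 at the transition state. For reference it gives a C5-C6 distance of 1.53 Å at the reactant end of the path and a C5-N3 distance of 1.48 Å at the product end of the path. Is this stationary point a true saddle point? The calculation finds a single imaginary frequency of 663i cm-1, and in that motion C5-C6 makes up 53% of the stretching of the two forming and breaking bonds in the imaginary mode.

Distances alone do not tell how much bonding is left, and a second measure is needed. Here by bond order is meant the Wiberg bond order in the IAO basis, by charge the IAO charge, at B3LYP-D3(BJ)/def2-SVP. The calculation gives C5-N3 with a bond order of 0.56 at the transition state and C5-C6 with a bond order of 0.43. What of the two bonds that only change their order? The calculation gives C1-N3 with a bond order of 1.61 and C6-N3 with a bond order of 1.19. How far has each of the two main bonds come? By the calculation C5-N3 has covered 61% of the way to its product bond order, and C5-C6 has covered 57% of the way to its product bond order. Is one of them the pacemaker? By the calculation, along the path C5-N3 and C5-C6 change together, and the path has a single stage. The same analysis yields a synchronicity of 0.96 at the transition state.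

Does charge move onto the ring atoms on the way? For N3 the calculation gives a charge of -0.24 e on N3 at the reactant end of the path and a charge of -0.10 e on N3 at the transition state. For C6 it gives a charge of -0.16 e on C6 at the reactant end of the path and a charge of -0.27 e on C6 at the transition state.

Now the energies, and with them the question of convention: the level is M06-2X/def2-TZVP//B3LYP-D3(BJ)/def2-SVP in the gas phase and the energies are given in electronic energy, unless something else is named; a barrier is counted from the minimum at the reactant end of the path. How high does the product lie? The calculation gives a reaction energy of 34.4 kcal/mol in electronic energy between the minima at the two ends of the path at M06-2X/def2-TZVP//B3LYP-D3(BJ)/def2-SVP in the gas phase. How high is the climb? The calculation gives a barrier of 65.7 kcal/mol in electronic energy above the minimum at the reactant end of the path at M06-2X/def2-TZVP//B3LYP-D3(BJ)/def2-SVP in the gas phase.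

What became of each guess? On the new bond, the blind forecast of 1.80 Å for C5-N3 at the transition state came out 0.11 Å too long, which counts as a hit. On the old bond, the forecast of 2.05 Å for C5-C6 came out 0.10 Å too long, which counts as a hit. On the place of the saddle point along the path, the blind forecast that the transition state would be late does not hold: this is a central transition state. On the energy, the blind forecast of 52.0 kcal/mol for the barrier in electronic energy above the minimum at the reactant end of the path at M06-2X/def2-TZVP//B3LYP-D3(BJ)/def2-SVP in the gas phase came out 13.7 kcal/mol too low.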